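`C[S@:5]([CH2:7][C:3](C=O)=[CH2:1])=[O:4]>>C[S:5][O:4][CH2:1][C:3](C=O)=[CH2:7]`

`C[S@:5]([CH2:7][C:3]([N+](=O)[O-])=[CH2:1])=[O:4]>>C[S:5][O:4][CH2:1][C:3]([N+](=O)[O-])=[CH2:7]`

Read from left to right, both reactions drawn here are of one class: each is a [2,3]-sigmatropic rearrangement of an allylic sulfoxide or selenoxide (the Mislow-Evans type).

The single change between the two structures is the group on C3: a formyl group in the formyl member, a nitro group in the nitro member. Each reactant is an allylic sulfoxide in which S5 carries a methyl group, O4 and the methylene carbon C7; C7 is joined to C3, which is double-bonded to the terminal methylene carbon C1. In both reactions C1-O4 forms and C7-S5 breaks. The C3-C7 bond rises to a double bond, while C1-C3 and S5-O4 each drop to a single bond. C3 neither gains nor loses a neighbour; it stands next to C1 and C7, the two carbons at which a bond forms or breaks, and the varied group remains on it. Each product is a sulfenate ester in which S5, still bearing its methyl group, is linked through O4 to C1, and C7 is the terminal methylene carbon.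

The energies at both levels rest on the geometries optimised at B3LYP-D3(BJ)/def2-SVP; no lower barrier is named where the two lie within 1.0 kcal/mol; the kind of energy and the medium stay the same throughout: electronic energy, in the gas phase; a barrier means, for both members, the height above the reactant at its lowest located minimum.

For the formyl member the barrier at M06-2X/def2-TZVP is 23.5 kcal/mol, for the nitro member it is 20.8 kcal/mol; the gap is 2.7 kcal/mol, and the lower barrier is the nitro member's.

The formyl member's barrier stands at 24.2 kcal/mol and the nitro member's at 21.6 kcal/mol at ωB97M-V/def2-TZVP; the gap is 2.6 kcal/mol, and the lower barrier is the nitro member's.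

From M06-2X/def2-TZVP to ωB97M-V/def2-TZVP the formyl member's barrier moves by +0.7 kcal/mol and the nitro member's by +0.8 kcal/mol; the nitro member's barrier less the formyl member's makes a gap of -2.7 kcal/mol before the change and of -2.6 kcal/mol after, a move of 0.1 kcal/mol.

Taking the counted pairs of the class together, 131 pairs of 119 reactions, by size, the median move is 0.6 kcal/mol for a barrier and 0.2 kcal/mol for a gap, and eight gaps of ten move by 0.4 kcal/mol or less; 78 of the pairs have a gap that is called at M06-2X/def2-TZVP: at ωB97M-V/def2-TZVP the order is kept in 75 of these, turned round in none and too close to call in 3; the class's count takes in this pair too.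

For a further pair of this class, what the gap is at M06-2X/def2-TZVP serves as the estimate at ωB97M-V/def2-TZVP, and eight of ten stay within 0.4 kcal/mol of that; a barrier by itself moves by 0.6 kcal/mol in the median, at least twice as far as a gap (0.2 kcal/mol); the 0.4 kcal/mol comes from the spread of the gaps' moves and says nothing of the error of either level.

Worked on this pair: a move of 0.1 kcal/mol, within the allowance of 0.4 kcal/mol; the pair's order holds: the nitro member has the lower barrier at M06-2X/def2-TZVP and at ωB97M-V/def2-TZVP.

How often such an estimate holds was counted on some computed cases of the class; for further cases it may hold less often.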